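In the reaction `c1cncc([C:1](/[CH:5]=[CH:2]/COC[CH:4]=[CH2:9])=[CH2:3])c1>>c1cncc([C:1]2=[CH:5][C@@H:2]3COC[C@H:4]3[CH2:9][CH2:3]2)c1` two new bonds have to be made, C2-C4 and C3-C9. No single bond of the reactant is broken. The other changes are changes of bond order. C1-C3, C2-C5 and C4-C9 are double bonds in the reactant, and each drops to a single bond, while C5-C1, the single bond in the middle of the diene, rises to a double bond. Reading the reactant from C3 gives the chain C3, C1, C5, C2: four carbons joined by alternating double and single bonds, a conjugated diene with its ends at C3 and C2. C3 is a terminal methylene. C1, next to it, bears the pyridine ring, attached one carbon away from the ring nitrogen. C5 and C2 each carry one hydrogen. C2 and C4 are linked by a tether of a methylene, an ether oxygen and a second methylene, and C4 and C9 make up a terminal vinyl group, the two-carbon partner of the diene. Diene and alkene belong to one molecule, and the step is an intramolecular Diels-Alder cycloaddition. The ends pair up as drawn: C2 with C4, C3 with C9. The atoms C1, C5, C2, C4, C9 and C3 then make up a six-membered carbocycle in the product. The tether, with C2 and C4, makes up a second ring of five members, one of them oxygen, and the two rings are fused at C2 and C4. The one double bond left in the carbocycle lies between C5 and C1, with the pyridine ring on C1. C2 and C4 each keep one hydrogen and are stereocentres in the product as drawn, and C3 and C9 are neighbouring ring methylenes. None of the atoms of the pyridine ring carries a label. The transition state located for this step has the trans shape.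

Energies are electronic, at B3LYP-D3(BJ)/def2-SVP; the barrier is counted from the minimum at the reactant end of the path; each number in a solvent rests on single points at the gas-phase geometries and is set against the gas phase; 0.5 kcal/mol or less counts as about the same. For this step the calculation gives a barrier of 18.8 kcal/mol in the gas phase. For acetonitrile, the conductor-like model lowers the barrier by 0.4 kcal/mol; SMD lowers it by 0.7 kcal/mol: the first counts as about the same as in the gas phase. For toluene, the conductor-like model lowers the barrier by 0.2 kcal/mol; SMD lowers it by 0.4 kcal/mol: both count as about the same as in the gas phase. In the conductor-like model the barrier comes out about the same in acetonitrile and in toluene: 0.2 kcal/mol apart. The charges are IAO charges. The labelled atoms are the six carbons C3, C1, C5 and C2 of the diene and C4 and C9 of the vinyl group; at them C2-C4 and C3-C9 form, C5-C1 rises to a double bond, and C2-C5, C1-C3 and C4-C9 each drop to a single bond. At the transition state the labelled atoms bear about as much charge, signs aside, as at the reactant end of the path. Take 100 steps computed alike whose labelled atoms bear about as much charge, signs aside, at the transition state: acetonitrile in the conductor-like model lowers the barrier in 48 of them, leaves it about the same in 35 and raises it in 17; this step is among the 35 with about the same barrier; in SMD acetonitrile lowers this step's barrier.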